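A: Start with the drawing: `CCC(=O)[C:8](/[CH:4]=[N:3]/C)=[CH:1]/[O:5][SiH:9](C)C>>CCC(=O)/[C:8](=[CH:4]/[N:3](C)[SiH:9](C)C)[CH:1]=[O:5]`.

B: What sits on the reacting atoms?

A: Si9 is bonded to O5 and carries one hydrogen and two methyl groups. O5 stands on C1, which bears one hydrogen and is doubly bonded to C8. C8 also holds a propanoyl group and C4. C4 bears one hydrogen and is doubly bonded to N3, and N3 carries a methyl group.

B: And on the right-hand side?

A: N3 now carries Si9 as well as its methyl group. N3-Si9 forms and O5-Si9 breaks. C1-O5 rises to a double bond, so C1 ends as an aldehyde carbon. N3-C4 drops to a single bond, and C8-C1 drops to a single bond. C8 and C4 are doubly bonded on this side.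

A: The step drawn here, read from left to right, is a 1,5-shift of a silyl group from oxygen to nitrogen.

B: What is open, then? How high is the barrier for that shift? How far does the number move when the level changes and the structures stay as they are? What do continuum solvents do to it? And where does the step end, counted from the reactant?

A: Put the frame first: energies are given in electronic energy at ωB97M-V/def2-TZVP//B3LYP-D3(BJ)/def2-SVP in the gas phase, unless something else is named, and a barrier is counted from the reactant at its lowest located minimum.

B: How high is the climb from the reactant?

A: For this saddle point the calculation finds a barrier in electronic energy above the reactant at its lowest located minimum at ωB97M-V/def2-TZVP//B3LYP-D3(BJ)/def2-SVP in the gas phase that comes to 2.0 kcal/mol.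

B: Keep the structures and change the level. What comes out?

A: With the saddle point and the minima on both sides kept as optimised at B3LYP-D3(BJ)/def2-SVP, the barrier in electronic energy above the reactant at its lowest located minimum in the gas phase comes to 2.0 kcal/mol at B3LYP-D3(BJ)/def2-SVP, 2.7 kcal/mol at B3LYP-D3(BJ)/def2-TZVP, 1.0 kcal/mol at PBE0-D3(BJ)/def2-TZVP and 2.0 kcal/mol at ωB97M-V/def2-TZVP.

B: And counted against the level of the geometry itself?

A: Within one functional, going from B3LYP-D3(BJ)/def2-SVP to B3LYP-D3(BJ)/def2-TZVP//B3LYP-D3(BJ)/def2-SVP, in electronic energy in the gas phase, moves the barrier, counted from the reactant at its lowest located minimum, by 0.7 kcal/mol, which counts as about the same. With a second functional in play, going from B3LYP-D3(BJ)/def2-SVP to PBE0-D3(BJ)/def2-TZVP//B3LYP-D3(BJ)/def2-SVP, in electronic energy in the gas phase, moves the barrier, counted from the reactant at its lowest located minimum, by 1.0 kcal/mol, which counts as about the same.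

B: What do the continuum models do to the barrier?

A: For the first solvent, going from the gas phase to a conductor-like polarizable continuum model of acetonitrile at B3LYP-D3(BJ)/def2-SVP, in electronic energy, lowers the barrier, counted from the reactant at its lowest located minimum, by 1.1 kcal/mol, and going from the gas phase to the SMD (solvation model based on density) continuum model of acetonitrile at B3LYP-D3(BJ)/def2-SVP, in electronic energy, lowers the barrier, counted from the reactant at its lowest located minimum, by 1.2 kcal/mol. For the second solvent, going from the gas phase to a conductor-like polarizable continuum model of toluene at B3LYP-D3(BJ)/def2-SVP, in electronic energy, moves the barrier, counted from the reactant at its lowest located minimum, by 0.6 kcal/mol, which counts as about the same, and going from the gas phase to the SMD (solvation model based on density) continuum model of toluene at B3LYP-D3(BJ)/def2-SVP, in electronic energy, moves the barrier, counted from the reactant at its lowest located minimum, by 0.5 kcal/mol, which counts as about the same.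

B: Where does the step lead?

A: The step has a reaction energy of -2.8 kcal/mol in electronic energy between the minima at the two ends of the path at B3LYP-D3(BJ)/def2-SVP in the gas phase. The path ends on a reaction energy of -2.0 kcal/mol in electronic energy between the minima at the two ends of the path at ωB97M-V/def2-TZVP//B3LYP-D3(BJ)/def2-SVP in the gas phase.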